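What barrier do two kinds of calculation give for the step `CC[N:7](O)[O:5][CH3:3]>>CC[N+:7](O)([O-:5])[CH3:3]`, where does this step stand among its like, and what allowance serves for a next step of its class? N7 carries an ethyl group through its methylene carbon and a hydroxyl group, and its third bond runs to O5, which bears the methyl carbon C3. A class here gathers steps in which the same bonds change; in this step a carbon-nitrogen bond forms and a carbon-oxygen bond breaks; its fellow members are steps that start from one molecule, from two public data sets, recomputed here. For the class it counts which bonds change and which of them share an atom, nothing else in the molecule; no member has more than 10 non-hydrogen atoms. The reactant is a neutral open chain with every bond drawn single, and O5 bears no hydrogen. C3 has three hydrogens and O5 as its only heavy neighbour. N7 and C3 are unbonded in the reactant, two bonds apart through O5. The methyl group is the part that changes its place, from oxygen to nitrogen on the neighbouring atom. C3-O5 breaks and C3-N7 forms in the same step. At the saddle point C3, N7 and O5 form a ring of three atoms. New in the product is the C3-N7 bond: N7 now has four neighbours and a formal positive charge, and O5 is a terminal oxygen with a formal negative charge, the two charges cancelling over the molecule. Geometries from B3LYP-D3(BJ)/def2-SVP; on them electronic energies in the gas phase, barriers from the minimum at the reactant end of the path. At B3LYP/def2-SVP this step's barrier is 72.9 kcal/mol, at B3LYP-D3(BJ)/def2-SVP 71.9 kcal/mol: a move by -1.0 kcal/mol. That move has a median of -0.8 kcal/mol in its class (120 steps computed alike) and runs from -1.8 kcal/mol to -0.2 kcal/mol in eight of ten: this step lies inside that span. The class's median move, -0.8 kcal/mol, is smaller than the allowance, so it is the allowance that counts; the barrier at B3LYP-D3(BJ)/def2-SVP of a next step computed alike is estimated by its barrier at B3LYP/def2-SVP with the class's median added, give or take 1.0 kcal/mol: eight of ten or more of the counted steps lay inside. On this step itself the barrier at B3LYP/def2-SVP lies 1.0 kcal/mol from the one at B3LYP-D3(BJ)/def2-SVP; the median added brings it to 72.1 kcal/mol, 0.2 kcal/mol away: within the allowance. This step is itself among the 120 steps counted.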